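What could the forecaster see, and what was hidden from it? It had the two drawn molecules, the product, the list of bonds that change, the method and the medium. It had no energy, no length and no bond order. The reaction as drawn is `C[N:1]=[O:2].O[NH2:6]>>C[N:1]([OH:2])[NH:6]O`, and partner A is `[NH2:6]O`, which bears N6 and H6, and partner B is `C[N:1]=[O:2]`, which bears N1 and O2. Reading the structures alone, anyone can say this: N1-N6 forms, O2-H6 forms, N6-H6 breaks, and the double bond N1-O2 drops to a single bond. The four reacting atoms N1, O2, H6 and N6 close a ring of four atoms at the transition state.

How did the forecaster get from there to a barrier? The forecaster reasoned that N6 would attack N1 while H6 is handed over to O2 in the same event. It reasoned that a hydrogen bridging N6 and O2 inside so small a ring should be costly, and that O2 would be poorly placed to receive it. Against this cost, the forecaster judged the pairing of the two nitrogens to be a good one. It expected the oxygen next to N6 to sharpen the attacking nitrogen, and it thought that the methyl group on N1 would dampen the other side only slightly. The guessed barrier was the forecaster's balance of these two considerations.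

And the geometry? The forecaster expected the attack on N1 to run ahead of the hydrogen's shift, so the new bond between the nitrogens should already be partly made. The hydrogen was pictured roughly midway between N6 and O2. With one bond partly made and the hydrogen in transit, the forecaster judged that the transition state would be central.

What has to be known before any of this can be weighed? To begin with, whether the saddle point is a proper one and what moves in it. The optimised structure has a single imaginary frequency of 1070i cm-1, and in that mode O2-H6 makes up 78% of the stretching of the three forming and breaking bonds in the imaginary mode, while N1-N6 makes up 0% of the stretching of the three forming and breaking bonds in the imaginary mode.

Where, then, do the two nitrogens stand? The saddle point shows N1-N6 at 1.47 Å at the transition state, to be set beside N1-N6 at 1.43 Å at the product end of the path. On that distance, the blind forecast of 1.70 Å for N1-N6 at the transition state was 0.23 Å too long.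

Where is the hydrogen? The calculation places O2-H6 at 1.53 Å and N6-H6 at 1.14 Å; for the bond that breaks, the reference is N6-H6 at 1.02 Å at the reactant end of the path. The blind forecast of 1.30 Å for O2-H6 at the transition state was 0.23 Å too short.

Lengths alone do not tell how much of each bond has changed, and for that a convention is needed: the charges are IAO charges and the bond orders are of Wiberg's kind, in the IAO basis, at B3LYP-D3(BJ)/def2-SVP. By this count N1-N6 has made 94% of its change in bond order at the transition state, whereas O2-H6 has made 29% of its change in bond order and N6-H6 has made 33% of its change in bond order. As for the sequence, along the path N1-N6 changes before O2-H6, and along the path N1-N6 changes before N6-H6. How much electron density has crossed from one molecule to the other by then? In the computed structure partner A has given up 0.52 e of charge at the transition state. What do the three bonds come to as a group? Here the three forming and breaking bonds have made 52% of their change in bond order on average at the transition state, with a synchronicity of 0.60 at the transition state. On the position of the saddle point, the blind forecast that the transition state would be central holds: the transition state is central.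

That leaves the question of height, and an energy needs its frame stated: energies are given in electronic energy at M06-2X/def2-TZVP//B3LYP-D3(BJ)/def2-SVP in the gas phase, unless something else is named, and a barrier is counted from the complex of the two partners. What lies at the far end of the path? The calculation finds a reaction energy of -5.4 kcal/mol in electronic energy between the minima at the two ends of the path at M06-2X/def2-TZVP//B3LYP-D3(BJ)/def2-SVP in the gas phase. How high is the climb itself? The step has a barrier in electronic energy above the complex of the two partners at M06-2X/def2-TZVP//B3LYP-D3(BJ)/def2-SVP in the gas phase that comes to 38.9 kcal/mol. Against this number, the blind forecast of 28.0 kcal/mol for the barrier in electronic energy above the complex of the two partners at M06-2X/def2-TZVP//B3LYP-D3(BJ)/def2-SVP in the gas phase was 10.9 kcal/mol too low.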